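Notes on this step, starting at the reactant end. Two separate molecules stand on the left, with no bond between them. The reaction as drawn: `C[N-:7][N+:6]#[C:3]c1ccccc1.[CH2:5]=[O:1]>>C[N:7]1[N:6]=[C:3](c2ccccc2)[O:1][CH2:5]1`.

The left partner is `C[N-:7][N+:6]#[C:3]c1ccccc1`. Reading along its chain: a methyl group on N7, then N6, then C3, and C3 carries the phenyl ring. N7 has the formal negative charge, N6 the formal positive charge, and N6 is joined to C3 by a triple bond. The other partner, `[CH2:5]=[O:1]`, has only two atoms besides hydrogen: C5, double-bonded to O1. On the right stands `C[N:7]1[N:6]=[C:3](c2ccccc2)[O:1][CH2:5]1`, where the atoms are joined in a five-membered ring that runs N7, N6, C3, O1, C5 and back to N7. The methyl group stays on N7 and the phenyl ring stays on C3. No atom on that side carries a formal charge any more.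

The step drawn here, read from left to right, is a 1,3-dipolar cycloaddition of a nitrile imine to a carbonyl group.

Bookkeeping from the drawing: two bonds form, C3-O1 and N7-C5. C3 and N7 are the two ends of the three-atom chain, and each gets joined to one atom of the carbonyl group: C3 to O1, N7 to C5. N6 gains no new partner. O1-C5 drops to a single bond. C3-N6 is drawn triple on the left and double on the right.

Two conventions for everything that comes next. Energies are given in electronic energy at B3LYP-D3(BJ)/def2-SVP in the gas phase, unless something else is named, and a barrier is counted from the complex of the two partners. By bond order is meant the Wiberg bond order in the IAO basis.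

The pairs to watch along the path are C3 with O1 and N7 with C5. In the calculation, 25% into the stretch of the path in which the bonds change, the electronic energy at B3LYP-D3(BJ)/def2-SVP in the gas phase stands at 4.1 kcal/mol above the complex of the two partners; C3-O1 is 2.44 Å long (bond order 0.08), N7-C5 is 2.27 Å long (0.21).

Where does the transition state lie? The transition state lies at 43% of the stretch of the path in which the bonds change. How high is that saddle point? The climb comes out as a 5.4 kcal/mol barrier in electronic energy above the complex of the two partners at B3LYP-D3(BJ)/def2-SVP in the gas phase. Beside it stands a 4.9 kcal/mol barrier in electronic energy above the complex of the two partners at ωB97M-V/def2-TZVP//B3LYP-D3(BJ)/def2-SVP in the gas phase. How far have the two forming bonds come there? The two forming bonds have made 25% of their change in bond order at the transition state, on average: by that measure (under 40% early, over 60% late) it is early; where it lies on the way, in per cent of the stretch, is another measure. The path runs in one stage.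

Back to C3-O1 and N7-C5, the two bonds that the drawing adds. On the computed path, 76% into the stretch of the path in which the bonds change, the electronic energy at B3LYP-D3(BJ)/def2-SVP in the gas phase stands at 11.7 kcal/mol below the complex of the two partners; C3-O1 is 1.83 Å long (bond order 0.64), N7-C5 is 1.70 Å long (0.79). At 76% of that stretch the path is not yet at its end: the energy there lies 38.4 kcal/mol above the minimum at the product end of the path. The step as a whole has a -50.1 kcal/mol reaction energy in electronic energy between the minima at the two ends of the path at B3LYP-D3(BJ)/def2-SVP in the gas phase. With the geometries unchanged, a better level, ωB97M-V/def2-TZVP, gives this step a reaction energy of -59.1 kcal/mol.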